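The step `CC(=O)N(C)[C@H]1C[C@@H:4]2[CH:5]=[N:3][C@@:1]1(C)[N:7]=[N:9]2>>CC(=O)N(C)[C@H]1C[CH:4]=[CH:5][N:3]=[C:1]1C.[N:9]#[N:7]` starts from a bridged bicycle whose bridgeheads are C1 and C4. C1 carries a methyl group and is bonded to N3 and N7; next to it stands the ring carbon that bears the amide nitrogen, itself substituted with a methyl and an acetyl group. C4 carries one hydrogen, and its neighbours are a methylene carbon, C5 and N9. Three bridges of two atoms each join the bridgeheads: the pair N7 and N9, joined by a double bond; the pair C5 and N3, also joined by a double bond; and the saturated carbon bridge. Across the arrow, C1-N7 and N9-C4 break, and N7 and N9 leave as dinitrogen. C1-N3 rises to a double bond, C4-C5 rises to a double bond, N7-N9 rises to a triple bond, and C5-N3 drops to a single bond. What stays behind is a monocycle of six atoms that keeps the amide side chain.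

The step drawn here, read from left to right, is a retro-Diels-Alder loss of dinitrogen from the bicyclic adduct of an azine and an alkene.

How high is the barrier of this step, and how far does that number move with the kind of energy and the method? An answer needs a convention: the level is ωB97M-V/def2-TZVP//B3LYP-D3(BJ)/def2-SVP in the gas phase and the energies are given in electronic energy, unless something else is named; a barrier is counted from the reactant at its lowest located minimum. The bare electronic energy is the starting point, and the calculation gives a barrier of 11.0 kcal/mol in electronic energy above the reactant at its lowest located minimum at ωB97M-V/def2-TZVP//B3LYP-D3(BJ)/def2-SVP in the gas phase.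

The next kind of energy includes the vibrational zero point, with a barrier of 9.2 kcal/mol in electronic energy with zero-point energy above the reactant at its lowest located minimum at ωB97M-V/def2-TZVP//B3LYP-D3(BJ)/def2-SVP in the gas phase. Going from electronic energy to electronic energy with zero-point energy at B3LYP-D3(BJ)/def2-SVP in the gas phase lowers the barrier, counted from the reactant at its lowest located minimum, by 1.8 kcal/mol.

The enthalpy of activation is the enthalpy difference between the saddle point and the reactant, which includes the zero-point and thermal contributions to each energy. This step has a barrier of 9.4 kcal/mol in enthalpy above the reactant at its lowest located minimum at ωB97M-V/def2-TZVP//B3LYP-D3(BJ)/def2-SVP in the gas phase. Going from electronic energy to enthalpy at B3LYP-D3(BJ)/def2-SVP in the gas phase lowers the barrier, counted from the reactant at its lowest located minimum, by 1.6 kcal/mol.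

Free energy is the next kind, and the step shows a barrier of 9.1 kcal/mol in free energy (harmonic, 1 atm) above the reactant at its lowest located minimum at ωB97M-V/def2-TZVP//B3LYP-D3(BJ)/def2-SVP in the gas phase. Going from electronic energy to free energy (harmonic, 1 atm) at B3LYP-D3(BJ)/def2-SVP in the gas phase lowers the barrier, counted from the reactant at its lowest located minimum, by 1.9 kcal/mol.

The treatment of the low modes is a further choice, which gives a barrier of 9.0 kcal/mol in free energy (low modes after Grimme, 1 atm) above the reactant at its lowest located minimum at ωB97M-V/def2-TZVP//B3LYP-D3(BJ)/def2-SVP in the gas phase. Going from electronic energy to free energy (low modes after Grimme, 1 atm) at B3LYP-D3(BJ)/def2-SVP in the gas phase lowers the barrier, counted from the reactant at its lowest located minimum, by 2.0 kcal/mol.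

The standard state is the remaining choice. The harmonic treatment then gives a barrier of 9.1 kcal/mol in free energy (harmonic, 1 M) above the reactant at its lowest located minimum at ωB97M-V/def2-TZVP//B3LYP-D3(BJ)/def2-SVP in the gas phase. The treatment of the low modes gives a barrier of 9.0 kcal/mol in free energy (low modes after Grimme, 1 M) above the reactant at its lowest located minimum at ωB97M-V/def2-TZVP//B3LYP-D3(BJ)/def2-SVP in the gas phase.

The geometries can also stay as they are while the method of the energy changes. The barrier in electronic energy above the reactant at its lowest located minimum in the gas phase, always with the saddle point and the minima on both sides as optimised at B3LYP-D3(BJ)/def2-SVP, comes to 7.6 kcal/mol at B3LYP-D3(BJ)/def2-SVP, 10.5 kcal/mol at M06-2X/6-31G(d), 11.2 kcal/mol at ωB97X-D/def2-TZVP and 11.0 kcal/mol at ωB97M-V/def2-TZVP. Against the geometry's own level, in electronic energy in the gas phase, the change from B3LYP-D3(BJ)/def2-SVP to M06-2X/6-31G(d)//B3LYP-D3(BJ)/def2-SVP raises the barrier, counted from the reactant at its lowest located minimum, by 2.9 kcal/mol. In electronic energy in the gas phase, the change from B3LYP-D3(BJ)/def2-SVP to ωB97X-D/def2-TZVP//B3LYP-D3(BJ)/def2-SVP raises the barrier, counted from the reactant at its lowest located minimum, by 3.6 kcal/mol.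

Continuum solvent models come last. Going from the gas phase to a conductor-like polarizable continuum model of toluene at B3LYP-D3(BJ)/def2-SVP, in electronic energy, moves the barrier, counted from the reactant at its lowest located minimum, by 0.9 kcal/mol, which counts as about the same. Going from the gas phase to a conductor-like polarizable continuum model of acetonitrile at B3LYP-D3(BJ)/def2-SVP, in electronic energy, raises the barrier, counted from the reactant at its lowest located minimum, by 1.6 kcal/mol. Going from the gas phase to the SMD (solvation model based on density) continuum model of acetonitrile at B3LYP-D3(BJ)/def2-SVP, in electronic energy, raises the barrier, counted from the reactant at its lowest located minimum, by 2.0 kcal/mol.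

The step has a reaction energy in electronic energy between the minima at the two ends of the path at B3LYP-D3(BJ)/def2-SVP in the gas phase that comes to -34.5 kcal/mol. The step shows a reaction energy in electronic energy between the minima at the two ends of the path at ωB97M-V/def2-TZVP//B3LYP-D3(BJ)/def2-SVP in the gas phase that comes to -36.7 kcal/mol.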